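A: Read the ring of `C[n:6]1[n:1][n:4][c:8](CCc2ccccc2)[n:3]1` from its substituents: a methyl group sits on N6, and a two-carbon chain ending in a phenyl ring sits on C8.

B: And the atoms between those two?

A: N1 and N4 stand side by side between N6 and C8 on one flank, with N3 alone on the other. The ring has five atoms, four of them nitrogen.

B: Draw the step.

A: `C[n:6]1[n:1][n:4][c:8](CCc2ccccc2)[n:3]1>>C[N-:6][N+:3]#[C:8]CCc1ccccc1.[N:1]#[N:4]`

B: What must change?

A: C8-N4 and N6-N1 break. N1 and N4 end as dinitrogen, drawn with a triple bond, and C8 and N3 are drawn with a triple bond in the other product. There N6 carries the methyl group and a negative charge, N3 carries a positive charge, and the chain stays on C8. As drawn, from left to right, this step is a loss of dinitrogen from a 2,5-disubstituted tetrazole to a nitrile imine.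

B: Where was the saddle point located?

A: The saddle point and the minima on both sides were optimised at B3LYP-D3(BJ)/def2-SVP. Every other level here is a single point on those structures.

B: Two things are open, then. What does each other level do to the barrier, and how high is the barrier at each level?

A: What follows is electronic energy at B3LYP-D3(BJ)/def2-SVP in the gas phase wherever nothing else is named, with each barrier counted from the reactant at its lowest located minimum. One functional with two basis sets comes first. Set against B3LYP-D3(BJ)/def2-SVP, M06-2X/6-311+G(d,p)//B3LYP-D3(BJ)/def2-SVP raises the barrier, counted from the reactant at its lowest located minimum, by 6.0 kcal/mol, both in electronic energy in the gas phase.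

B: And the same functional with the other basis set?

A: Set against B3LYP-D3(BJ)/def2-SVP, M06-2X/6-31G(d)//B3LYP-D3(BJ)/def2-SVP raises the barrier, counted from the reactant at its lowest located minimum, by 8.1 kcal/mol, both in electronic energy in the gas phase.

B: And the remaining level?

A: Set against B3LYP-D3(BJ)/def2-SVP, ωB97X-D/def2-SVP//B3LYP-D3(BJ)/def2-SVP raises the barrier, counted from the reactant at its lowest located minimum, by 11.0 kcal/mol, both in electronic energy in the gas phase.

B: What are the barriers themselves?

A: With the saddle point and the minima on both sides kept as optimised at B3LYP-D3(BJ)/def2-SVP, the barrier in electronic energy above the reactant at its lowest located minimum in the gas phase comes to 44.1 kcal/mol at B3LYP-D3(BJ)/def2-SVP, 50.0 kcal/mol at M06-2X/6-311+G(d,p), 52.1 kcal/mol at M06-2X/6-31G(d) and 55.1 kcal/mol at ωB97X-D/def2-SVP.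

B: Now the two sides as separate molecules. What lies between the tetrazole and its two products?

A: The step carries a 26.8 kcal/mol reaction energy in electronic energy between the separate, relaxed molecules of the two sides at B3LYP-D3(BJ)/def2-SVP in the gas phase.

B: And the other three levels, in the same order?

A: Next comes a 25.6 kcal/mol reaction energy in electronic energy between the separate, relaxed molecules of the two sides at M06-2X/6-311+G(d,p)//B3LYP-D3(BJ)/def2-SVP in the gas phase. Then comes a 30.4 kcal/mol reaction energy in electronic energy between the separate, relaxed molecules of the two sides at M06-2X/6-31G(d)//B3LYP-D3(BJ)/def2-SVP in the gas phase. The remaining entry is a 34.2 kcal/mol reaction energy in electronic energy between the separate, relaxed molecules of the two sides at ωB97X-D/def2-SVP//B3LYP-D3(BJ)/def2-SVP in the gas phase.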